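In `[H]/N=[CH:7]\[C:4](C)(C)[C:1](C)=O` the quaternary carbon C4 carries two methyl groups and sits between two unsaturated carbons. On one side stands C7, the carbon of the imine group, which bears the hydrogen H7 and is doubly bonded to a nitrogen that holds a hydrogen of its own. On the other side stands C1, the carbonyl carbon of the acetyl group, with its own methyl group and its oxygen. The products are `C[C:4](C)=[C:7]=N` and `C[CH:1]=O`. Reading from one side of the arrow to the other, the acetyl group leaves C4 and takes H7 along. C4-C1 breaks. C7-H7 breaks. C1-H7 forms, which turns the acetyl group into the aldehyde. C4-C7 rises to a double bond, so that C7 ends with two double bonds, one to C4 and one to nitrogen, and with no hydrogen. The atoms C1, H7, C7 and C4 are the ones that take part, and at the saddle point they form a ring of four atoms: H7 passes from C7 across to C1 while C1 parts from C4. One molecule becomes two in this single step.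

The saddle point and the minima on both sides of it were optimised at B3LYP-D3(BJ)/def2-SVP, and the other levels are single points on those geometries. How high is the barrier of such a four-atom hydrogen transfer with carbon-carbon cleavage? What does the fragmentation cost between the two ends of the path? By how much does the answer differ from one level to another? A convention comes before the energies: unless something else is named, an energy here is an electronic energy at B3LYP-D3(BJ)/def2-SVP in the gas phase, and a barrier is counted from the minimum at the reactant end of the path. At the geometry's own level the calculation finds a barrier of 80.4 kcal/mol in electronic energy above the minimum at the reactant end of the path at B3LYP-D3(BJ)/def2-SVP in the gas phase. For the step as a whole it gives a reaction energy in electronic energy between the minima at the two ends of the path at B3LYP-D3(BJ)/def2-SVP in the gas phase that comes to 24.7 kcal/mol. The nearest level by name leaves out the dispersion term, and the result is a barrier of 79.7 kcal/mol in electronic energy above the minimum at the reactant end of the path at B3LYP/def2-SVP//B3LYP-D3(BJ)/def2-SVP in the gas phase. On that term itself, at B3LYP-D3(BJ)/def2-SVP, in electronic energy, the D3(BJ) dispersion term moves the barrier, counted from the minimum at the reactant end of the path, by 0.7 kcal/mol, which counts as about the same. The reaction energy there is a reaction energy in electronic energy between the minima at the two ends of the path at B3LYP/def2-SVP//B3LYP-D3(BJ)/def2-SVP in the gas phase that comes to 22.4 kcal/mol. Next comes a level with another functional and another basis set, which yields a barrier of 84.9 kcal/mol in electronic energy above the minimum at the reactant end of the path at M06-2X/def2-TZVP//B3LYP-D3(BJ)/def2-SVP in the gas phase. As for the difference, set against B3LYP-D3(BJ)/def2-SVP, M06-2X/def2-TZVP//B3LYP-D3(BJ)/def2-SVP raises the barrier, counted from the minimum at the reactant end of the path, by 4.6 kcal/mol, both in electronic energy in the gas phase. The same single points provide a reaction energy in electronic energy between the minima at the two ends of the path at M06-2X/def2-TZVP//B3LYP-D3(BJ)/def2-SVP in the gas phase that comes to 25.7 kcal/mol. The remaining level returns a barrier of 85.6 kcal/mol in electronic energy above the minimum at the reactant end of the path at ωB97M-V/def2-TZVP//B3LYP-D3(BJ)/def2-SVP in the gas phase. Its single points also supply a reaction energy in electronic energy between the minima at the two ends of the path at ωB97M-V/def2-TZVP//B3LYP-D3(BJ)/def2-SVP in the gas phase that comes to 27.2 kcal/mol. For the barrier, set against B3LYP-D3(BJ)/def2-SVP, ωB97M-V/def2-TZVP//B3LYP-D3(BJ)/def2-SVP raises the barrier, counted from the minimum at the reactant end of the path, by 5.2 kcal/mol, both in electronic energy in the gas phase.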